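I start at the reactant end, with every bond still as drawn. One partner is `CC(=O)[CH:6]=[N+:4]=[N-:3]`. Its chain runs from the acetyl group to C6, then N4, then N3 at the end. C6 carries one hydrogen. N4 has the formal positive charge and N3 the formal negative one. The other partner is `C1[CH:2]=[CH:9]1`, a ring of three carbons. C2 and C9 share its double bond. The third carbon is a methylene group.

Now I look at where this ends: `CC(=O)[C@@H:6]1[N:4]=[N:3][C@@H:9]2C[C@H:2]12`. C6 is bonded to C2 there. N3 is bonded to C9. So I write down the changes. C6-C2 forms. N3-C9 forms. C6-N4 drops to a single bond. C2-C9 drops to a single bond. The formal charges on the two nitrogens are gone in the product. The small carbon ring stays intact and now shares an edge with a new ring. I count the new ring: C6, N4, N3, C9, C2. That is five atoms. At the transition state the reacting atoms form a ring of five atoms as well, with the acetyl carbonyl group s-cis to the reacting C6-N4 double bond.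

I set my questions. Where along the path does the transition state lie? How high is it? Does one of the two new bonds run ahead of the other? Is there any stop on the way?

I need two conventions. For the bonds, by bond order is meant the Wiberg bond order in the IAO basis. For the energies, unless something else is named, an energy here is an electronic energy at B3LYP-D3(BJ)/def2-SVP in the gas phase, and a barrier is counted from the complex of the two partners.

I walk the path now. I watch the two gaps, from C6 to C2 and from N3 to C9. In the calculation, at 2% of the stretch of the path in which the bonds change the electronic energy at B3LYP-D3(BJ)/def2-SVP in the gas phase is 7.0 kcal/mol above the complex of the two partners, with C6-C2 at 2.65 Å (bond order 0.06), N3-C9 at 2.57 Å (0.06).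

Next I look for the top. According to the computed path, the transition state lies at 31% of the stretch of the path in which the bonds change. Its position settled, I note that judged by how far the bond changes have come, the transition state is early. I compare the two new bonds at that place, and C6-C2 and N3-C9 are about equally far along at the transition state.

How high is the top? The path's own level yields a barrier of 13.7 kcal/mol in electronic energy above the complex of the two partners at B3LYP-D3(BJ)/def2-SVP in the gas phase. The second level, on the same geometry, yields a barrier of 16.5 kcal/mol in electronic energy above the complex of the two partners at ωB97M-V/def2-TZVP//B3LYP-D3(BJ)/def2-SVP in the gas phase.

I still want the midpoint of each new bond. For the carbon-carbon contact, C6-C2 is half changed at 47% of the stretch of the path in which the bonds change. For the nitrogen-carbon contact, N3-C9 is half changed at 49% of that stretch.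

Is there a stop on the way? On this count, the path has a single stage.

One more look, on the product side of the top. I check the same two distances and the energy there. The computed path shows that at 77% of the stretch of the path in which the bonds change the electronic energy at B3LYP-D3(BJ)/def2-SVP in the gas phase is 19.4 kcal/mol below the complex of the two partners, with C6-C2 at 1.76 Å (bond order 0.86), N3-C9 at 1.82 Å (0.80).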